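In `O=[S@@:3](C1OCCO1)[O:7][CH2:8][CH:1]=[CH2:5]>>O=[S@:3](C1OCCO1)([CH2:5][CH:1]=[CH2:8])=[O:7]`, the reacting sulfur S3 carries a doubly bonded oxygen, a ring carbon and O7, and O7 leads through the methylene carbon C8 to C1, which is double-bonded to the methylene end C5. The step drawn here, read from left to right, is a [2,3] rearrangement of an allyl sulfinate to an allyl sulfone.

The reactant is an ester of a sulfinic acid, with three neighbours on S3 and single bonds from O7 to S3 and to C8. The substituent on sulfur is a saturated ring of five atoms, three carbons and two oxygens. Its carbon between the two ring oxygens is the atom bonded to S3. C5 and C8 each carry two hydrogens and no other substituent, and C1 carries one hydrogen. The product is a sulfone, with four neighbours on S3: the ring carbon, two doubly bonded oxygens and C5. The new bond is C5-S3, which joins the methylene end of the chain to sulfur. The bond C8-O7 is gone, and the allyl chain now holds no oxygen. O7-S3 rises to a double bond. C5-C1 drops to a single bond, and C1-C8 rises to a double bond, with C8 as the new methylene end.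

Electronic energies in the gas phase are used throughout; only the level of the energy changes: the geometries are those of B3LYP-D3(BJ)/def2-SVP; a reaction energy is the difference between the reactant and the product, each at its lowest located minimum. At B3LYP-D3(BJ)/def2-SVP this step's reaction energy is 2.9 kcal/mol; at B3LYP-D3(BJ)/def2-TZVP it is -11.6 kcal/mol: a shift of -14.5 kcal/mol; so the reaction energy changes sign with the level. For this class (97 counted steps), the median shift is -14.5 kcal/mol, with eight of ten between -15.4 kcal/mol and -13.2 kcal/mol; this step is among those counted and lies inside that span. For a further step of this class, the reaction energy at B3LYP-D3(BJ)/def2-TZVP is estimated as the one at B3LYP-D3(BJ)/def2-SVP less 14.5 kcal/mol, allowing 1.3 kcal/mol, as far as that span reaches from the median; it is the shift's spread that the margin measures: how near either level comes to the true value is another matter. On this step 2.9 kcal/mol less 14.5 kcal/mol gives -11.6 kcal/mol, which is the value computed at B3LYP-D3(BJ)/def2-TZVP to the tenth.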